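`[NH:6]1[CH2:1][CH2:5][CH:2]([C@@H:8]2c3c(cc(-c4cccc(C#N)c4)cc3)CCN2CC(=O)Nc2cc(cc(c2)Cl)Cl)[CH2:7][CH2:3]1`

The part that moves is the saturated ring C7-C3-N6-C1-C5-C2, where nitrogen N6 carries H6 and C2, across the ring from N6, is bonded to C8. The whole molecule is drawn here: `[NH:6]1[CH2:1][CH2:5][CH:2]([C@@H:8]2c3c(cc(-c4cccc(C#N)c4)cc3)CCN2CC(=O)Nc2cc(cc(c2)Cl)Cl)[CH2:7][CH2:3]1`. The step is a piperidine ring moving out of its chair. C8 belongs to a nitrogen ring fused to a benzene ring, which carries the cyanophenyl group, and the nitrogen beside C8 carries the dichlorophenyl amide side chain. Behind both energies and geometries stands a neural network potential named OrbMol v2. H6 on N6 is axial and C8 on C2 is equatorial in the starting chair.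

The forecaster began from the cyclohexane picture, in which leaving the chair meant passing a half-chair-like region where several ring torsions approached eclipsing together, and took the twist-boat as a shallow minimum well above the chair. Swapping a ring carbon for N6 seemed to soften the cost a little, as the nitrogen carried a single hydrogen and offered fewer eclipsing pairs around C3 and C1, though its shorter bonds to carbon pushed the other way. The forecaster therefore placed the barrier slightly below that of cyclohexane. The starting arrangement at N6 was judged slightly unfavourable in the gas phase, which raised the start a little and trimmed the gap to the twist-boat, and the nitrogen was also thought free to relax by adjusting its pyramid. The bicyclic group was pictured pointing outward in the twist-boat and escaping any severe penalty, though crowded rotation about the C2-C8 bond seemed to add a little to both energies. The dichlorophenyl amide and the cyanophenyl ring were treated as spectators unless a weak contact to N6 formed.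

The calculation then traced the path. A chair stands at the start and a twist-boat at the end. In the chair the total pucker of the ring is 0.55 Å, at the transition state 0.58 Å, in the twist-boat 0.80 Å. The angle sum at N6 goes from about 330° in the chair to 335° in the transition state and to about 335° in the twist-boat. Barriers start from the starting form, as gas-phase electronic energy. The ring crosses a barrier of 11.0 kcal/mol. The barrier belongs to a single initial conformer. The guess for the barrier, 10.5 kcal/mol, lay 0.5 kcal/mol too low. Counted from the start, the final form is 4.9 kcal/mol higher. The guess of 5.5 kcal/mol for the end minus the start was 0.6 kcal/mol too high. The potential approximates ωB97M-V/def2-TZVPD. The twist-boat faces a barrier of 6.1 kcal/mol for the way back. Other ways out of this chair, and the other chair, were not computed.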